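`COc1cccc([C:4]2=[C:6](F)[C:10](=[O:9])[C:1](=[O:8])[O:3]2)c1`

O3-C1 and C1-C10 are the two bonds that have to break, and the labelled reaction holds them both: `COc1cccc([C:4]2=[C:6](F)[C:10](=[O:9])[C:1](=[O:8])[O:3]2)c1>>COc1cccc([C:4]([C:6](F)=[C:10]=[O:9])=[O:3])c1.[C-:1]#[O+:8]`. As drawn, from left to right, this step is a loss of carbon monoxide from a furan-2,3-dione to an alpha-oxoketene.

Is any bond made between atoms that start apart? None is: every atom pair bonded in the products is already bonded in the reactant.

What does the reactant look like? It is a five-membered ring of O3, C1, C10, C6 and C4. A double bond joins C4 and C6. C1 and C10 are neighbouring carbonyl carbons, carrying O8 and O9, and the ring oxygen O3 links C1 to C4.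

What sits at the reacting atoms? C6 bears a fluorine atom. C4 bears a phenyl ring with a methoxy group meta to the point of attachment.

What becomes of C1? Once O3-C1 and C1-C10 are cut, C1 and O8 stand apart from the rest as carbon monoxide. C1-O8 rises to a triple bond, drawn with a formal negative charge on C1 and a formal positive charge on O8.

What becomes of the remaining ring atoms? They now form an open chain. O3-C4 rises to a double bond, giving an aryl ketone at C4. C6-C4 drops to a single bond. C10-C6 rises to a double bond, and C6, C10 and O9 make up the ketene unit.

No structure was relaxed in a solvent model: each such model acts on the gas-phase geometries as they are; one level serves throughout, B3LYP-D3(BJ)/def2-SVP, and the energies are electronic; barriers are heights above the reactant at its lowest located minimum. From the gas phase to a conductor-like polarizable continuum model of toluene this step's barrier goes from 36.4 kcal/mol to 38.2 kcal/mol, a shift of +1.8 kcal/mol with the change of medium. Looking at all 368 counted steps of this class, the median shift of the barrier is +1.7 kcal/mol; eight of ten lie between +0.9 kcal/mol and +2.0 kcal/mol; this step is one of the counted; it lies within that span. Where a further step of this class comes in, its barrier in the gas phase plus 1.7 kcal/mol stands for the one in the conductor-like model of toluene, plus or minus 0.8 kcal/mol, the farthest that the span runs from its median; what the margin covers is the shift's spread among the counted steps, not a model's error. Worked through for this step, 36.4 kcal/mol plus 1.7 kcal/mol equals 38.1 kcal/mol; the calculation in the conductor-like model of toluene gives 38.2 kcal/mol; the gap, 0.1 kcal/mol, lies inside the margin; had nothing been added, 1.8 kcal/mol would lie between the two.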